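Start with what the forecaster had in front of it: the drawn structures, the list of bonds that change, the level and the medium. What could it not see? Any energy, any length, any bond order. So look at the step as you would draw it yourself: `C=[C:7](C)[C:6](C)(N)[CH2:5][N:4](N)N>>C[C:6](N)=[CH2:5].C=[C:7](C)[N:4](N)N`.

Read the reactant along its chain. C7 carries a terminal methylene by a double bond, holds a methyl group and is joined to C6. C6 holds a methyl group and an amino group and is joined to C5, a methylene. C5 is bonded to N4, and N4 bears two amino groups. On the right you have `[CH2:5]=[C:6](C)N`, with C6 and C5 doubly bonded, and `C=[C:7](C)[N:4](N)N`, with N4 now on C7. What has to happen? C7-C6 breaks, N4-C5 breaks, N4-C7 forms, and C6-C5 rises to a double bond. The reacting atoms N4, C5, C6 and C7 make a ring of four atoms at the transition state.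

What did the forecaster make of this? The forecaster reasoned that a concerted exchange of two sigma bonds through a square arrangement would be costly, because the four orbitals could not all overlap favorably at once. The amino group on C6 should stabilize positive charge as C7-C6 stretched. The forecaster reasoned that N4 would be a nucleophilic center, and its lone pair should begin to engage C7. The forecaster thought that this charge-separated character would soften the cost, but the four-membered cyclic array would remain. From these opposing terms the forecaster inferred one figure for the barrier. The forecaster judged the step close to thermoneutral, and it concluded that both partial bonds should sit at intermediate lengths. The forecaster expected C7-C6 to be stretched well beyond a normal single bond. The forecaster expected N4-C7 to be slightly shorter than that, since nitrogen-carbon distances should be shorter and the attack should be somewhat advanced. The transition state should be central, with both events at a similar stage.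

Now turn to the calculation, and fix the convention for its energies. What follows is electronic energy at ωB97M-V/def2-TZVP on geometries from B3LYP-D3(BJ)/def2-SVP in the gas phase wherever nothing else is named, with each barrier counted from the minimum at the reactant end of the path. How high is the climb? The barrier in electronic energy above the minimum at the reactant end of the path in the gas phase, always with the saddle point and the minima on both sides as optimised at B3LYP-D3(BJ)/def2-SVP, comes to 67.4 kcal/mol at B3LYP-D3(BJ)/def2-SVP, 72.6 kcal/mol at M06-2X/def2-TZVP and 74.0 kcal/mol at ωB97M-V/def2-TZVP. The blind forecast of 52.0 kcal/mol for the barrier in electronic energy above the minimum at the reactant end of the path at ωB97M-V/def2-TZVP//B3LYP-D3(BJ)/def2-SVP in the gas phase lies 22.0 kcal/mol under the calculated value. The step as a whole carries a 4.0 kcal/mol reaction energy in electronic energy between the minima at the two ends of the path at ωB97M-V/def2-TZVP//B3LYP-D3(BJ)/def2-SVP in the gas phase.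

Next, the lengths, starting with the new bond. The calculation has N4-C7 at 1.39 Å at the product end of the path and N4-C7 at 1.53 Å at the transition state. The forecast of 2.05 Å for N4-C7 is 0.52 Å longer than the calculated value.

What about the bond that joins the two halves of the carbon chain? The optimised structure has C7-C6 at 1.53 Å at the reactant end of the path and C7-C6 at 2.27 Å at the transition state. The forecast of 2.15 Å for C7-C6 is 0.12 Å shorter than the calculated value and counts as a hit.

And the other bond that breaks? You find N4-C5 at 1.46 Å at the reactant end of the path and N4-C5 at 1.71 Å at the transition state.

How far has each bond come? For that question you need one more convention: charges are IAO charges and bond orders are Wiberg bond orders in the IAO basis, at B3LYP-D3(BJ)/def2-SVP. The computed structure carries a bond order of 0.87 for N4-C7 at the transition state, a bond order of 0.27 for C7-C6 and a bond order of 0.65 for N4-C5. Set the two breaking bonds side by side: the bond order of C7-C6 at the transition state, 0.27, is smaller than that of N4-C5, 0.65. The bond on its way to a double bond has a bond order of 1.19 for C6-C5 at the transition state.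

Put those bond orders on a scale of progress. N4-C7 stands at 76% of its change in bond order, C7-C6 stands at 72% of its change in bond order and N4-C5 stands at 36% of its change in bond order. At the transition state, N4-C7 and C7-C6 are about equally far along. Along the path N4-C5 lags behind N4-C7. Along the path the bonds change in one stage. The calculation also gives a synchronicity of 0.79 at the transition state. The three forming and breaking bonds have made 61% of their change in bond order on average at the transition state.

So where on the path does the transition state lie? The blind forecast that the transition state would be central does not hold: the saddle point is late.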